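Here is the first thing the forecaster thought on seeing `Fc1ccc([C:4]#[N+:2][O-:6])cc1.[CH:8]#[CH:7]>>Fc1ccc(-[c:4]2[n:2][o:6][cH:7][cH:8]2)cc1`: the straight carbon-nitrogen-oxygen chain of the left-hand molecule should have to bend. The step drawn here, read from left to right, is a 1,3-dipolar cycloaddition of a nitrile oxide to an alkyne. To keep the names straight, partner A is `[O-:6][N+:2]#[C:4]c1ccc(F)cc1`, which bears N2, C4 and O6, and partner B is `[CH:8]#[CH:7]`, which bears C7 and C8. Now read the drawing with me. C4 carries the fluorinated benzene ring, N2 bears the formal positive charge and O6 the formal negative one. Two bonds form, C4-C8 and O6-C7, so a five-membered ring closes.

What could you say about the height of the barrier from that alone? The forecaster reasoned that partner B would have to leave linearity too. The forecaster argued that this distortion should weigh heavily in the barrier. The aryl group on C4 was thought to delocalize the dipole and to raise the barrier somewhat. The para fluorine should be a weak perturbation. The forecaster assumed no electronic bias from partner B to lower the barrier. From these points the forecaster inferred one figure for the barrier.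

And the new bonds? The forecaster expected a somewhat uneven closure. The forecaster reasoned that the dipole carbon would contribute the larger orbital coefficient. The forecaster expected C4-C8 to be the shorter of the two forming bonds at the saddle point and O6-C7 the longer, mistakenly giving as the reason that carbon-carbon bonds should form at longer separations than carbon-oxygen bonds, a rule that on its own would make C4-C8 the longer. Where on the path would the saddle point lie? The forecaster reasoned that a strongly exothermic ring closure should place it early.

Turn now to the calculation and start with its overall form: the path has a single stage. Take the forming bonds one at a time. The optimised saddle point has a C4-C8 distance of 2.21 Å at the transition state. The forecast of 2.20 Å for C4-C8 came out 0.01 Å too short, which counts as a hit. The other new bond shows an O6-C7 distance of 2.34 Å. The forecast of 2.32 Å for O6-C7 came out 0.02 Å too short, which counts as a hit. For scale, look at the finished ring, with a C4-C8 distance of 1.44 Å at the product end of the path and an O6-C7 distance of 1.34 Å.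

Now a word on terms: by bond order is meant the Wiberg bond order in the IAO basis, by charge the IAO charge, at B3LYP-D3(BJ)/def2-SVP. Back at the saddle point you find a bond order of 0.27 for C4-C8 at the transition state and a bond order of 0.20 for O6-C7. The bonds the partners bring with them appear with a bond order of 1.43 for N2-O6, a bond order of 2.08 for C4-N2 and a bond order of 2.69 for C8-C7. How far has each new bond come? C4-C8 has made 22% of its change in bond order, and O6-C7 has made 17% of its change in bond order. On average the two forming bonds stand at 19% of their change in bond order, and the calculation assigns a synchronicity of 0.86 at the transition state. As to where the saddle point lies, the blind forecast that the transition state would be early holds: the saddle point is early.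

What does all this cost? Start with a convention: unless the sentence names something else, read every energy as electronic energy at M06-2X/def2-TZVP on geometries from B3LYP-D3(BJ)/def2-SVP in the gas phase and every barrier as measured from the separated molecules. What do the two partners pay to reach the saddle point? The electronic distortion energy of partner A at B3LYP-D3(BJ)/def2-SVP in the gas phase, 16.8 kcal/mol, is larger than that of partner B, 4.6 kcal/mol. Between them stands an electronic interaction energy of -11.1 kcal/mol between the two distorted partners at the transition state at B3LYP-D3(BJ)/def2-SVP in the gas phase. On the frontier orbitals, the gap from the HOMO of partner B to the LUMO of partner A at B3LYP-D3(BJ)/def2-SVP, 6.4 eV, is smaller than the gap from the HOMO of partner A to the LUMO of partner B at B3LYP-D3(BJ)/def2-SVP, 7.5 eV. Across the whole step, the calculation arrives at a reaction energy of -81.4 kcal/mol at M06-2X/def2-TZVP//B3LYP-D3(BJ)/def2-SVP in the gas phase, in electronic energy, between the separate, relaxed molecules of the two sides. And how high is the climb? The barrier in electronic energy above the separated molecules in the gas phase, always with the saddle point and the minima on both sides as optimised at B3LYP-D3(BJ)/def2-SVP, comes to 10.4 kcal/mol at B3LYP-D3(BJ)/def2-SVP, 12.4 kcal/mol at B3LYP-D3(BJ)/def2-TZVP, 10.4 kcal/mol at PBE0-D3(BJ)/def2-SVP, 16.0 kcal/mol at ωB97X-D/def2-TZVP and 17.2 kcal/mol at M06-2X/def2-TZVP. The blind forecast of 12.0 kcal/mol for the barrier in electronic energy above the separated molecules at M06-2X/def2-TZVP//B3LYP-D3(BJ)/def2-SVP in the gas phase came out 5.2 kcal/mol too low.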